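Bonds to track in `OC[c:6]1nc[cH:8][n:9][n:5]1.CCOC(=O)C[C:4]#[CH:3]>>CCOC(=O)C[c:4]1[cH:8]cn[c:6](CO)[cH:3]1.[N:9]#[N:5]`: C6-C3 and C8-C4 form, C6-N5 and N9-C8 break. Reading the left side: a six-membered ring with three nitrogens, a hydroxymethyl group on C6, and N5 bonded to N9. C6 and C8 stand opposite each other in that ring. The partner is a terminal alkyne: C3 carries hydrogen, and C4 carries the methylene group of the ethyl ester chain. So C3 and C4 bridge the ring across C6 and C8. N5 and N9 leave as dinitrogen, and the new six-membered ring holds one nitrogen.

Open points for later me. Is there a minimum between the two starting molecules and the products? How high is the saddle point? And how much does that height depend on the kind of energy and the level I quote?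

The step drawn here, read from left to right, is a Diels-Alder reaction of a triazine or pyridazine with an alkyne in which dinitrogen leaves in the same kinetic step.

From the saddle point the path followed at this level leads down to the aromatic ring and dinitrogen; at the bicyclic adduct's geometry, far below the saddle point, it crosses a nearly flat shelf, falling only a little, without stopping at a minimum: on this path cycloaddition and loss of dinitrogen are one step.

For the height I need a convention: unless something else is named, barriers are counted from the separated molecules and given in electronic energy, in the gas phase, at ωB97M-V/def2-TZVP//B3LYP-D3(BJ)/def2-SVP. The saddle point carries a 19.3 kcal/mol barrier above the separated molecules, in electronic energy at ωB97M-V/def2-TZVP//B3LYP-D3(BJ)/def2-SVP in the gas phase.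

From here on it is one structure with different bookkeeping, so I go through the kinds of energy in order. Next on the list come a 20.9 kcal/mol barrier above the separated molecules, in electronic energy with zero-point energy at ωB97M-V/def2-TZVP//B3LYP-D3(BJ)/def2-SVP in the gas phase and a 20.1 kcal/mol barrier above the separated molecules, in enthalpy at ωB97M-V/def2-TZVP//B3LYP-D3(BJ)/def2-SVP in the gas phase.

The free energy of activation is the gap in Gibbs energy between the saddle point and the starting molecules in their chosen standard state.

The calculation assigns the same saddle point a 34.9 kcal/mol barrier above the separated molecules, in free energy (harmonic, 1 atm) at ωB97M-V/def2-TZVP//B3LYP-D3(BJ)/def2-SVP in the gas phase. The treatment of the low modes brings in a 35.4 kcal/mol barrier above the separated molecules, in free energy (low modes after Grimme, 1 atm) at ωB97M-V/def2-TZVP//B3LYP-D3(BJ)/def2-SVP in the gas phase. The standard state is the final switch, with a 33.0 kcal/mol barrier above the separated molecules, in free energy (harmonic, 1 M) at ωB97M-V/def2-TZVP//B3LYP-D3(BJ)/def2-SVP in the gas phase and a 33.5 kcal/mol barrier above the separated molecules, in free energy (low modes after Grimme, 1 M) at ωB97M-V/def2-TZVP//B3LYP-D3(BJ)/def2-SVP in the gas phase.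

Now the geometries stay put and only the level changes. Level after level on the same structures (the saddle point and the minima on both sides, from B3LYP-D3(BJ)/def2-SVP), the barrier in electronic energy above the separated molecules in the gas phase reads 15.0 kcal/mol at B3LYP-D3(BJ)/def2-SVP, 24.3 kcal/mol at B3LYP/6-31G(d), 13.4 kcal/mol at B3LYP-D3(BJ)/6-31G(d), 22.5 kcal/mol at ωB97X-D/def2-TZVP and 19.3 kcal/mol at ωB97M-V/def2-TZVP.

Then the shifts, one at a time. Set against B3LYP-D3(BJ)/def2-SVP, B3LYP/6-31G(d)//B3LYP-D3(BJ)/def2-SVP raises the barrier, counted from the separated molecules, by 9.3 kcal/mol; both barriers are in electronic energy in the gas phase. Next, set against B3LYP-D3(BJ)/def2-SVP, B3LYP-D3(BJ)/6-31G(d)//B3LYP-D3(BJ)/def2-SVP lowers the barrier, counted from the separated molecules, by 1.6 kcal/mol; both barriers are in electronic energy in the gas phase. And set against B3LYP-D3(BJ)/def2-SVP, ωB97X-D/def2-TZVP//B3LYP-D3(BJ)/def2-SVP raises the barrier, counted from the separated molecules, by 7.5 kcal/mol; both barriers are in electronic energy in the gas phase.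

That leaves the far end of the path, the new ring and dinitrogen.

The step has a reaction energy that comes to -89.7 kcal/mol between the minima at the two ends of the path, in electronic energy at B3LYP-D3(BJ)/def2-SVP in the gas phase.

The path ends with a reaction energy that comes to -95.0 kcal/mol between the minima at the two ends of the path, in electronic energy at ωB97M-V/def2-TZVP//B3LYP-D3(BJ)/def2-SVP in the gas phase.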